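`C[C:1]1=[C:8](c2ccccc2)[C@H:7]2[O:11][C:3](=O)[C@:9]1(Cl)[CH:6]=[CH:4]2`

Let us start at the board with what sits where. C9 carries the chlorine and is bonded to C3, the carbonyl carbon of the lactone. C7 carries one hydrogen and is bonded to the ring oxygen O11. C3 and O11 thus form a two-atom bridge between C9 and C7. Next to C9 stands C1 with its methyl group, and next to C7 stands C8 with its phenyl group. C1 and C8 share one double bond of the ring, and C6 and C4 share the other. Here is the step on the board: `C[C:1]1=[C:8](c2ccccc2)[C@H:7]2[O:11][C:3](=O)[C@:9]1(Cl)[CH:6]=[CH:4]2>>O=[C:3]=[O:11].C[c:1]1[c:9](Cl)[cH:6][cH:4][cH:7][c:8]1-c1ccccc1`. The step drawn here, read from left to right, is a retro-Diels-Alder loss of carbon dioxide from the bicyclic adduct of a 2-pyrone and an alkyne. Two bonds break, C9-C3 and C7-O11. What stays behind is a benzene ring with its chlorine, methyl and phenyl groups on neighbouring carbons.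

What would we say from the structures alone? One would expect the new benzene ring and the carbon dioxide to release a great deal of energy. The forecaster concluded that the transition state should be central. The forecaster assumed that C7-O11 and C9-C3 would break in one stage. It reasoned that C7-O11 would be the weaker bond and would go ahead of C9-C3. It thought that positive charge at C7 would gain from the neighbouring C6-C4 double bond. It argued that the chlorine on C9 would disfavour early positive charge there. The forecaster guessed a single figure for the barrier.

Now we turn to the calculation: the level is B3LYP-D3(BJ)/def2-SVP in the gas phase and the energies are given in electronic energy, unless something else is named; a barrier is counted from the minimum at the reactant end of the path. Bond orders are Wiberg bond orders in the IAO basis. We put our eyes on C9 and C7: at 1% of the stretch of the path in which the bonds change the electronic energy at B3LYP-D3(BJ)/def2-SVP in the gas phase is 3.4 kcal/mol above the minimum at the reactant end of the path, with C9-C3 at 1.59 Å (bond order 0.84), C7-O11 at 1.56 Å (0.82).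

Where does the transition state lie? The transition state lies at 35% of the stretch of the path in which the bonds change. The blind forecast that the transition state would be central does not hold: judged by how far the bond changes have come, the transition state is early.

How high is the barrier? The calculation finds a barrier in electronic energy above the minimum at the reactant end of the path at ωB97M-V/def2-TZVP//B3LYP-D3(BJ)/def2-SVP in the gas phase that comes to 18.7 kcal/mol. Beside it stands a barrier in electronic energy above the minimum at the reactant end of the path at B3LYP-D3(BJ)/def2-SVP in the gas phase that comes to 14.3 kcal/mol. The blind forecast of 28.0 kcal/mol for the barrier in electronic energy above the minimum at the reactant end of the path at B3LYP-D3(BJ)/def2-SVP in the gas phase lies 13.7 kcal/mol over the calculated value.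

And do C7-O11 and C9-C3 change together or one after the other? C7-O11 reaches half of its change at 36% of the stretch of the path in which the bonds change, and C9-C3 reaches half of its change at 48% of that stretch. C7-O11 is further along than C9-C3 at the transition state. The sequence: the blind forecast that C7-O11 would change before C9-C3 along the path has the numbers leaning in its favour: they put C7-O11 ahead, though not by enough on every measure for a firm call. As for the shape of the profile, the forecast that the path would run in one stage holds: the path runs in one stage.

Now we go back to C9-C3 and C7-O11 on the other side of the saddle point: at 95% of the stretch of the path in which the bonds change the electronic energy at B3LYP-D3(BJ)/def2-SVP in the gas phase is 22.7 kcal/mol below the minimum at the reactant end of the path, with C9-C3 at 2.38 Å (bond order 0.08), C7-O11 at 2.31 Å (0.03). The point at 95% of that stretch is not the path's end: its energy stands 31.8 kcal/mol above the minimum at the product end of the path. The calculation gives a reaction energy in electronic energy between the minima at the two ends of the path at B3LYP-D3(BJ)/def2-SVP in the gas phase that comes to -54.5 kcal/mol.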